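Let us put on the board what the forecaster could see, and what not. It had the drawn structures, the list of bonds that change, the method and the medium. It had no number from the calculation. The reactant is `CC(=O)C(C)(C)C=O`, and with labels it reads `C[C:6](C)([CH:3]=O)[C:9](=O)[CH3:1]`. The quaternary carbon C6 carries two methyl groups, the aldehyde carbon C3 and the ketone carbon C9, and C9 carries the methyl carbon C1. The products are `C[C:6](C)=[C:9]=O` and `[CH3:1][CH:3]=O`. Reading the drawings, C1-C3 forms, C6-C3 breaks, C1-C9 breaks, and C6-C9 rises to a double bond. The reacting atoms C1, C3, C6 and C9 make a ring of four atoms at the saddle point.

Now the reasoning from the structures alone. The forecaster reasoned that a methyl group is a poor migrating group, having neither a lone pair nor a pi system to support a bridged arrangement. The bridging carbon would have to keep two partial bonds going through a single orbital, and the forecaster judged that such an alkyl shift should be costly. It thought that the ketone oxygen could give some relief by taking up electron density as the methyl group leaves. The forecaster argued that the four-centre geometry should force the two partial bonds of the migrating carbon to be alike in length. It expected the methyl group to sit roughly midway, and it expected the new bond to the aldehyde carbon to be slightly the longer of the two. In the forecaster's view that would make the transition state central.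

We turn to the optimised saddle point and begin with the migrating carbon. On the side where the methyl group arrives, we find C1-C3 measuring 1.89 Å at the transition state. On that distance, the forecast of 2.12 Å for C1-C3 came out 0.23 Å too long. For scale, the finished acetaldehyde has C1-C3 measuring 1.50 Å at the product end of the path. The side that the methyl group leaves starts with C1-C9 measuring 1.51 Å at the reactant end of the path, and the saddle point has C1-C9 measuring 2.24 Å at the transition state. The forecast of 2.04 Å for C1-C9 came out 0.20 Å too short. The third bond of the ring is the one between the quaternary carbon and the aldehyde carbon, and here C1-C9 at the transition state, 2.24 Å, is longer than C6-C3, 1.67 Å.

How far has each bond come? A word on definitions before we answer: by bond order is meant the Wiberg bond order in the IAO basis, by charge the IAO charge, at B3LYP-D3(BJ)/def2-SVP. For the arriving methyl group, C1-C3 has covered 56% of the way to its product bond order at the transition state. For the departing side, C1-C9 has covered 77% of the way to its product bond order, and for the remaining bond C6-C3 has covered 26% of the way to its product bond order. Along the whole route the path runs in one stage, and along the path C6-C3 lags behind C1-C9. Over the ring as a whole, the three forming and breaking bonds have made 53% of their change in bond order on average at the transition state. As to where the saddle point lies between the two ends, the blind forecast that the transition state would be central holds: the transition state is central.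

What remains is the height of the climb. Our convention for the energies: the level is ωB97M-V/def2-TZVP//B3LYP-D3(BJ)/def2-SVP in the gas phase and the energies are given in electronic energy, unless something else is named; a barrier is counted from the minimum at the reactant end of the path. The two ends of the path are separated by a reaction energy in electronic energy between the minima at the two ends of the path at ωB97M-V/def2-TZVP//B3LYP-D3(BJ)/def2-SVP in the gas phase that comes to 23.2 kcal/mol. Two other functionals give us a cross-check on the climb, and we write down an 80.6 kcal/mol barrier in electronic energy above the minimum at the reactant end of the path at B3LYP-D3(BJ)/def2-SVP in the gas phase. Beside it goes an 80.5 kcal/mol barrier in electronic energy above the minimum at the reactant end of the path at M06-2X/def2-TZVP//B3LYP-D3(BJ)/def2-SVP in the gas phase. The calculation finally yields an 81.1 kcal/mol barrier in electronic energy above the minimum at the reactant end of the path at ωB97M-V/def2-TZVP//B3LYP-D3(BJ)/def2-SVP in the gas phase. Against this value, the blind forecast of 72.0 kcal/mol for the barrier in electronic energy above the minimum at the reactant end of the path at ωB97M-V/def2-TZVP//B3LYP-D3(BJ)/def2-SVP in the gas phase came out 9.1 kcal/mol too low.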